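Take nothing on trust but the drawing: `FC(F)(F)/[C:8](=[CH:3]\COC[CH:9]=[CH2:6])[CH:1]=[CH2:4]>>FC(F)(F)[C:8]1=[CH:1][CH2:4][CH2:6][C@H:9]2COC[C@H:3]21`. The trifluoromethyl group sits on C8. C8 is double-bonded to C3 and singly bonded to C1, and C1 is double-bonded to the methylene end C4. C3 carries a methylene group that leads through the ether oxygen and a second methylene group to C9, and C9 is double-bonded to the methylene end C6. A chain of three atoms links C3 and C9. C3-C9 and C4-C6 are the two bonds that form. The product holds a five-membered ring with the oxygen in it, fused to a six-membered carbon ring. C3-C8, C1-C4 and C9-C6 each drop to a single bond, and C8-C1 rises to a double bond. As drawn, from left to right, this step is an intramolecular Diels-Alder reaction.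

The forecaster judged the C9-C6 partner to lack an activating substituent. The forecaster judged the trifluoromethyl group to make the diene electron-poor. It concluded that no strong donor-acceptor pairing should lower the barrier much. It reasoned that the short tether should twist the diene out of planarity. The forecaster expected a barrier somewhat above that of a simple unactivated cycloaddition. The forecaster expected C3-C9 to change ahead of C4-C6, since the tether should hold C3 and C9 close from the outset. It reasoned that the trifluoromethyl group next to C3 should make C3 the more reactive terminus. It expected a central transition state, since neither partner should be strongly activated. It concluded that the path should run in a single stage with no intermediate, since no group should stabilize a diradical or zwitterion well enough to create a second stage.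

Now the calculation. Unless the sentence names something else, read every energy as electronic energy at B3LYP-D3(BJ)/def2-SVP in the gas phase and every barrier as measured from the minimum at the reactant end of the path. Charges are IAO charges and bond orders are Wiberg bond orders in the IAO basis.

Where does the transition state sit? The transition state lies at 43% of the stretch of the path in which the bonds change. The blind forecast that the transition state would be central does not hold: early or late is judged here by the bond orders: on average the two forming bonds have come 33% of their way at the transition state (early under 40%, late over 60%), which makes it early; the place on the way, in per cent of the stretch, is a second measure.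

How high is the pass over C3-C9 and C4-C6? The calculation offers a barrier of 21.7 kcal/mol at ωB97M-V/def2-TZVP//B3LYP-D3(BJ)/def2-SVP in the gas phase, in electronic energy, above the minimum at the reactant end of the path. The path's own figure is a barrier of 16.8 kcal/mol at B3LYP-D3(BJ)/def2-SVP in the gas phase, in electronic energy, above the minimum at the reactant end of the path. The blind forecast of 28.0 kcal/mol for the barrier in electronic energy above the minimum at the reactant end of the path at B3LYP-D3(BJ)/def2-SVP in the gas phase lies 11.2 kcal/mol over the calculated value.

How long are C3-C9 and C4-C6 on the way down from there? At 49% of the stretch of the path in which the bonds change, the electronic energy at B3LYP-D3(BJ)/def2-SVP in the gas phase is 16.1 kcal/mol above the minimum at the reactant end of the path, with C3-C9 at 2.24 Å (bond order 0.40), C4-C6 at 2.16 Å (0.47).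

Can C3-C9 and C4-C6 be caught changing in separate stages? The blind forecast that the path would run in one stage holds: along the path the bonds change in one stage.

Which of C3-C9 and C4-C6 moves ahead, if either? C3-C9 has made half of its change by 55% of the stretch of the path in which the bonds change, and C4-C6 has made half of its change by 51% of that stretch. The blind forecast that C3-C9 would change before C4-C6 along the path stays open: the calculation does not settle it.

How long are C3-C9 and C4-C6 near the close of the stretch? At 97% of the stretch of the path in which the bonds change, the electronic energy at B3LYP-D3(BJ)/def2-SVP in the gas phase is 27.3 kcal/mol below the minimum at the reactant end of the path, with C3-C9 at 1.71 Å (bond order 0.90), C4-C6 at 1.62 Å (0.96).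

At 97% of that stretch the path is not yet at its end: the energy there lies 17.9 kcal/mol above the minimum at the product end of the path. The calculation finds a reaction energy of -45.2 kcal/mol at B3LYP-D3(BJ)/def2-SVP in the gas phase, in electronic energy, between the minima at the two ends of the path.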